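`C=C[C:4]#[N+:6][O-:5].COC[CH:8]=[CH2:2]`

The question: what does the group on C4 do to the addition of a nitrile oxide to the alkene `[CH2:2]=[CH:8]COC`, when the vinyl compound `C=C[C:4]#[N+:6][O-:5]` takes the place of the isopropyl compound `CC(C)C#[N+][O-]`?

As drawn, the two reactions differ at one spot. C4 carries the vinyl group in the one and the isopropyl group in the other. The alkene has a methoxymethyl group on C8, while C2 is a bare methylene end. C4-C8 forms, O5-C2 forms, and C8-C2 drops to a single bond. The group under study therefore sits directly on an atom that acquires a new bond, and the reacting atoms form a ring of five atoms at the transition state.

Three matters are open. How high is the barrier with each group? How far have the bonds come at the transition state, and what charge sits on the reacting atoms? Where does each reaction end?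

Start with the barrier. Barriers are counted from the separated molecules; unless something else is named they are given in electronic energy, in the gas phase, at ωB97M-V/def2-TZVP//B3LYP-D3(BJ)/def2-SVP. In the calculation, going from the isopropyl member to the vinyl member raises the barrier in electronic energy above the separated molecules at ωB97M-V/def2-TZVP//B3LYP-D3(BJ)/def2-SVP in the gas phase by 1.3 kcal/mol, from 12.6 kcal/mol to 13.9 kcal/mol.

Now the two transition states. By bond order is meant the Wiberg bond order in the IAO basis, by charge the IAO charge, at B3LYP-D3(BJ)/def2-SVP. The bond to ask about is C4-C8, at the atom that carries the group, and then O5-C2. For the position along the path, the transition state is early in both members. Set side by side, the two members are about the same in the mean share of their change in bond order that the two forming bonds have made, the charge on C4, the charge on C8, the charge on C2 and the synchronicity, all at the transition state.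

One reacting atom is still to be examined, the oxygen O5, which is bonded to N6. At the saddle point, the vinyl member has -0.30 e on O5 at the transition state of the vinyl member, and the isopropyl member has -0.32 e on O5 at the transition state of the isopropyl member.

Each product is a five-membered ring in which C4 is double-bonded to N6. For these end points, the reaction energy in electronic energy between the separate, relaxed molecules of the two sides at ωB97M-V/def2-TZVP//B3LYP-D3(BJ)/def2-SVP in the gas phase for the vinyl member, -51.2 kcal/mol, is lower than that for the isopropyl member, -49.1 kcal/mol.

To set beside the opening pair of barriers, the barrier in electronic energy above the separated molecules at B3LYP-D3(BJ)/def2-SVP in the gas phase for the isopropyl member, 7.4 kcal/mol, is lower than that for the vinyl member, 9.0 kcal/mol.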